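At the saddle point of this step, which of the two nitrogen-hydrogen bonds that must break is the longer one? The step as drawn is `CO[C@]([C@H](C(C)C)n1cc(C(=O)N[C@H](C(=O)O)C(C)C)nn1)([O-:2])[NH+:3]1CCCC1.c1cc[nH:5][c:9](=[O:7])c1>>CO[C@]([C@H](C(C)C)n1cc(C(=O)N[C@H](C(=O)O)C(C)C)nn1)([OH:2])[N:3]1CCCC1.c1cc[n:5][c:9]([OH:7])c1`. Read left to right, the step is a proton relay through 2-pyridone that turns a zwitterionic tetrahedral adduct into the neutral one.

The tetrahedral carbon of the substrate carries a methoxy group, O2 with a negative formal charge, N3 with a positive formal charge, and a carbon bearing an isopropyl group and a triazole ring. N3 holds H3. The pyridone holds H5 on N5, and C9, the neighbour of N5, bears O7 as a carbonyl oxygen. Comparing the two sides, two bonds form, O2-H5 and H3-O7, and two break, N3-H3 and N5-H5. H5 thus moves from N5 to O2, and H3 moves from N3 to O7. O7-C9 is drawn double in the pyridone and single in the product, and neither formal charge of the substrate remains on the right-hand side.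

Where does each proton lie between its two partners at the saddle point? In the reactant, the bonds that must break show N3-H3 measuring 1.05 Å at the reactant end of the path and N5-H5 measuring 1.04 Å at the reactant end of the path. At the saddle point, N5-H5 at the transition state, 1.35 Å, is longer than N3-H3, 1.17 Å. On the oxygen side of each proton, H3-O7 at the transition state, 1.33 Å, is longer than O2-H5, 1.15 Å. The products show O2-H5 measuring 1.00 Å at the product end of the path and H3-O7 measuring 1.00 Å at the product end of the path.

A second measure comes next: bond orders are Wiberg's, from GFN2-xTB. How is each proton shared at the saddle point? H5 is held by an O2-H5 bond order of 0.52 at the transition state and an N5-H5 bond order of 0.35. H3 is held by an H3-O7 bond order of 0.32 and an N3-H3 bond order of 0.57. And the carbonyl of the pyridone, drawn double on one side and single on the other? The optimised structure has an O7-C9 bond order of 1.33.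

How high is the barrier, and what is the energy balance of the step? On the energies, what follows is electronic energy from OrbMol v2 in the gas phase, with each barrier counted from the minimum at the reactant end of the path, wherever nothing else is named; at that end the molecules lie together as one complex. Geometries and energies come from OrbMol v2, a neural network potential. The calculation gives a barrier of 5.6 kcal/mol. The balance of the step is a -0.9 kcal/mol reaction energy between the minima at the two ends of the path, where the products lie together as one complex. Only one starting conformer was followed. The potential learned to reproduce ωB97M-V/def2-TZVPD energies and forces. A fit to DFT on like steps lowered the energy of the saddle point by three tenths of a kcal/mol.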